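`[CH2:3]=[S+:8][O-:7].COC(=O)[CH:6]=[CH2:2]`

Which bonds have to be made, and which broken? You need C3-C2 and O7-C6 as new bonds in this reaction: `[CH2:3]=[S+:8][O-:7].COC(=O)[CH:6]=[CH2:2]>>COC(=O)[C@@H:6]1[O:7][S:8][CH2:3][CH2:2]1`.

The step drawn here, read from left to right, is a 1,3-dipolar cycloaddition of a sulfine (a thiocarbonyl oxide) to an alkene.

Start with the left side. The sulfine `[CH2:3]=[S+:8][O-:7]` has a methylene carbon, C3, double-bonded to S8, and S8 carries O7; as drawn, S8 has a positive formal charge and O7 a negative one. Its partner `[CH2:2]=[CH:6]C(=O)OC` is methyl acrylate: C2 is the methylene end of the alkene, and C6, its other end, bears one hydrogen and the methoxycarbonyl group. Now the right side, `COC(=O)[C@H:6]1[CH2:2][CH2:3][S:8][O:7]1`. What do you find there? One ring of five atoms, O7, S8, C3, C2 and C6, free of formal charges, with C6 drawn as a stereocentre. Is any bond gone outright? No: C3-S8 drops to a single bond, and C2-C6 drops to a single bond.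

The energies are electronic, in the gas phase; the geometries come from B3LYP-D3(BJ)/def2-SVP and stay the same at both levels; a reaction energy is the difference between the separate, relaxed molecules of the two sides. At B3LYP-D3(BJ)/def2-SVP this step's reaction energy is -43.6 kcal/mol; at ωB97M-V/def2-TZVP it is -34.5 kcal/mol, a shift of +9.1 kcal/mol. For this class (512 counted steps), the median shift is +8.1 kcal/mol, with eight of ten between +6.5 kcal/mol and +9.6 kcal/mol; among those counted, this step lies inside that span. For a further step in this class, the reaction energy at ωB97M-V/def2-TZVP is estimated as the one at B3LYP-D3(BJ)/def2-SVP plus 8.1 kcal/mol, with a margin of 1.6 kcal/mol, that span's farthest reach from its median; it is the shift's spread that the margin measures: how near either level comes to the true value is another matter. This step by the rule: -43.6 kcal/mol plus 8.1 kcal/mol comes to -35.5 kcal/mol, where ωB97M-V/def2-TZVP gives -34.5 kcal/mol; the two values lie 1.0 kcal/mol apart, inside the margin.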